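At the reactant end of the path, before any bond has started to change, the atoms stand as two molecules, and the reaction as drawn is `C=C[C:6]#[N+:7][O-:4].N#CC[N:8]=[CH2:1]>>C=C[C:6]1=[N:7][O:4][CH2:1][N:8]1CC#N`. The step drawn here, read from left to right, is a 1,3-dipolar cycloaddition of a nitrile oxide to an imine. The nitrile oxide is `C=C[C:6]#[N+:7][O-:4]`. Its reacting part is a chain of three atoms: C6 is triple-bonded to N7, and N7 is singly bonded to O4. As drawn, N7 carries a formal positive charge and O4 a formal negative charge, and the molecule as a whole is neutral. C6 bears no hydrogen. Its one substituent is a vinyl group, which places a carbon-carbon double bond directly next to the reacting carbon. O4 stands at the end of the chain and bears no substituent. The imine is `[CH2:1]=[N:8]CC#N`. Its reacting part is the double bond between N8 and C1. C1 is a methylene end with two hydrogens and no further group. N8 bears a cyanomethyl group: a methylene carbon sits on N8 and holds the cyano group, one carbon away from the reacting nitrogen.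

Two bonds form, and they join the ends of the chain to the two atoms of the imine's double bond. At the carbon end of the chain, C6-N8 forms. At the oxygen end, O4-C1 forms, and the oxygen is then attached to the methylene carbon. No bond breaks as drawn. C6-N7 goes from the triple bond of the reactant to the double bond of the product, and N8-C1 drops to a single bond. N7-O4 is drawn as a single bond on both sides of the arrow, and the formal charges on N7 and O4 are absent from the product. The product is `C=C[C:6]1=[N:7][O:4][CH2:1][N:8]1CC#N`, a five-membered ring that runs from C6 through N7, O4, C1 and N8 back to C6. In this ring the vinyl group stays on C6 and the cyanomethyl group stays on N8, both drawn unchanged. At the saddle point on the path between the two ends, the reacting atoms form a ring of five atoms, with C6-N8 and O4-C1 as its two forming bonds. Energies are electronic, at B3LYP-D3(BJ)/def2-SVP in the gas phase, counted from the complex of the two partners; how far a bond has come means the share made of its change in Wiberg bond order between the path's two ends. The step has a barrier of 13.6 kcal/mol and a reaction energy of -30.3 kcal/mol. The saddle point in numbers: C6-N8 2.05 Å (bond order 0.32) and O4-C1 2.32 Å (bond order 0.22). 27%: so far, on the mean, the two forming bonds have come at the saddle point; over 35 steps of the class, computed alike, the median is 24%, and the middle eight tenths run from 20% to 27%: this step lies at the upper edge of that span, within a point of its end. Halved at the median of their reaction energies, -33.2 kcal/mol, these steps show a median of 23% at the saddle points of the more downhill half and of 25% in the other half: in this class the bonds have come less far at the saddle points of the more downhill steps; this step is of the less downhill half. Taken class by class, 154 classes computed alike: the classes' saddle points lie at a median of 26% in the third with the most downhill median reaction energies (-108.0 kcal/mol to -35.0 kcal/mol), 39% in the middle third, 51% in the third at the uphill end (-10.0 kcal/mol to +38.3 kcal/mol); this step's class, at -33.2 kcal/mol, belongs to the middle third; for related steps textbooks know this direction, the more downhill the earlier the saddle point, as the Hammond postulate. Eight of ten or more of the steps of this step's class keep within 4 points of its median; allow for as much on a next step of the class; less far the more downhill that next step is.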